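`C/[CH:4]=[C:1](\O)N[C:6](O)=[O:9]`

Four bonds to keep track of, C6-C1, C4-O9, C1-C4 and C6-O9, all in this one step: `C/[CH:4]=[C:1](\O)N[C:6](O)=[O:9]>>C[CH:4]1[O:9][C:6]2(O)N[C:1]21O`. A class here gathers steps in which the same bonds change; in this step a carbon-carbon bond forms, a carbon-oxygen bond forms, a carbon-carbon double bond becomes a single bond and a carbon-oxygen double bond becomes a single bond; its fellow members are steps that start from one molecule, from a public data set, recomputed here. For the class it counts which bonds change and which of them share an atom, nothing else in the molecule; no member has more than 9 non-hydrogen atoms.

The reactant is an open chain. At one end, C4 carries a methyl group and one hydrogen and is double-bonded to C1. C1 carries a hydroxyl group and the nitrogen. That nitrogen has one hydrogen and links C1 to C6, the carbon of a carbamic acid unit, where a hydroxyl group and the double-bonded O9 sit. Along the chain the atoms run C4, C1, nitrogen, C6, O9. C6-C1 forms across the nitrogen. C4-O9 forms between the two ends of that stretch. C1-C4 drops to a single bond, and C6-O9 drops to a single bond. The product is a fused bicycle. It has a three-membered ring of C1, the nitrogen and C6, and a four-membered ring of C4, O9, C6 and C1, and the two rings share the new C6-C1 bond. C1 and C6 each now bear their hydroxyl group on a carbon with four bonds to heavy atoms, and C4 bears its methyl group, its hydrogen and O9.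

Electronic energies in the gas phase, barriers from the minimum at the reactant end of the path; both levels on geometries from B3LYP-D3(BJ)/def2-SVP. From M06-2X/def2-TZVP to ωB97M-V/def2-TZVP this step's barrier goes from 95.1 kcal/mol to 92.7 kcal/mol: by -2.4 kcal/mol. Of its class 118 steps are computed alike: for them that move has a median of -1.8 kcal/mol, and eight of ten lie between -2.7 kcal/mol and -0.7 kcal/mol: this step lies inside that span. Take the barrier at M06-2X/def2-TZVP of a next step computed alike and add the median of its class; the barrier at ωB97M-V/def2-TZVP should lie within 1.1 kcal/mol of that: in the class itself that held for eight of ten or more of the steps. For this step the sum of 95.1 kcal/mol and the median is 93.3 kcal/mol; the barrier at ωB97M-V/def2-TZVP is 92.7 kcal/mol, 0.6 kcal/mol away, within the allowance; without the median the distance is 2.4 kcal/mol. The 118 steps counted include this step.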